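Bonds to make and break in `CCC[C@H:3]([CH3:1])[O:2][C:8](C)=[O:5]>>CCC[CH:3]=[CH2:1].C[C:8](=[O:2])[OH:5]`: H1-O5 is made, H1-C1 and C3-O2 are broken. The step drawn here, read from left to right, is an ester pyrolysis (syn elimination of an acid from a carboxylic or carbonic ester).

The reactant `CCC[C@H](C)OC(C)=O` is the acetate ester of a secondary alcohol, and its labelled form is `CCC[C@H:3]([CH3:1])[O:2][C:8](C)=[O:5]`. C3 is the alcohol-side carbon: it bears O2, one hydrogen, the methyl carbon C1 and a propyl chain, and it is drawn with a defined configuration. C1 is a plain methyl group, and H1 is one of its three hydrogens. O2 is the single-bonded oxygen of the ester, bridging C3 and C8. C8 is the carbonyl carbon: it bears O2, the carbonyl oxygen O5 and a methyl group. That methyl group and the propyl chain stand outside the bond changes. The drawn structures carry no ring and no formal charge.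

H1 has to pass from C1 to O5, and O2 has to leave C3. The reacting atoms are H1, C1, C3, O2, C8 and O5, and at the transition state they form a ring of six atoms. Three further bonds change order: C1-C3 rises to a double bond, O2-C8 rises to a double bond, and C8-O5 drops to a single bond.

One product is the terminal alkene `[CH2:1]=[CH:3]CCC`, where C3 bears the propyl chain and one hydrogen, C1 is a methylene end, and the stereocentre at C3 is gone. The other is acetic acid `C[C:8](=[O:2])[OH:5]`, where O5 bears the former H1 and O2 is the carbonyl oxygen on C8.

Gas phase, electronic energies, barriers from the reactant at its lowest located minimum; the geometries come from B3LYP-D3(BJ)/def2-SVP. 46.4 kcal/mol at B3LYP-D3(BJ)/def2-SVP, 49.9 kcal/mol at ωB97M-V/def2-TZVP: this step's barrier moves by +3.5 kcal/mol between the two. Among the 95 steps of its class computed alike the median move is +4.6 kcal/mol; between +3.4 kcal/mol and +6.2 kcal/mol lie eight of ten: this step lies inside that span. The barrier at B3LYP-D3(BJ)/def2-SVP with the class's median added came within 1.6 kcal/mol of the barrier at ωB97M-V/def2-TZVP in eight of ten or more of these steps: allow for as much on a next step of the class. For this step the sum is 51.0 kcal/mol and the barrier at ωB97M-V/def2-TZVP 49.9 kcal/mol: 1.1 kcal/mol apart, within the allowance; with nothing added the two barriers lie 3.5 kcal/mol apart; this step is itself among the 95 steps counted.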